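Groups at the reacting atoms in `C[C:4](C)=[C:3]=O.COC[C:5]#[C:7]C>>COC[C:5]1=[C:7](C)[C:3](=O)[C:4]1(C)C`: C4 carries two methyl groups, C3 carries the oxygen, C5 carries a methoxymethyl group, and C7 carries a methyl group. As drawn, from left to right, this step is a [2+2] cycloaddition of a ketene with an alkyne to a cyclobutenone.

The left side holds two molecules. In the ketene `C[C:4](C)=[C:3]=O`, C4 is double-bonded to C3, and C3 is double-bonded to the oxygen. The alkyne `C[C:7]#[C:5]COC` has its triple bond between C5 and C7, and it is also an ether, with the ether oxygen one carbon away from C5. The right side holds one molecule, the cyclobutenone `COC[C:5]1=[C:7](C)[C:3](=O)[C:4]1(C)C`, with a ring of four carbons. Two bonds are new: C4-C5 and C3-C7. That pairing joins the dimethyl end of the ketene to the alkyne carbon on the ether side, and the carbonyl carbon to the alkyne carbon bearing the methyl group. C4-C3 drops to a single bond. C7-C5 is triple on the left and double on the right. C4 ends up with four carbon neighbours: its two methyl groups, C3 and C5.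

The geometries come from B3LYP-D3(BJ)/def2-SVP and stay the same at both levels; each reaction energy is taken between the separate, relaxed molecules of the two sides; the comparison is of electronic energies in the gas phase. This step's reaction energy is -47.3 kcal/mol at B3LYP-D3(BJ)/def2-SVP and -45.6 kcal/mol at ωB97M-V/def2-TZVP; that is a shift of +1.7 kcal/mol. Among the 76 steps counted for this class, the median shift is +2.2 kcal/mol and eight of ten fall between +0.3 kcal/mol and +3.5 kcal/mol; this step, one of those counted, lies inside that span. Given a further step of the class, the class's rule gives that step's reaction energy at ωB97M-V/def2-TZVP as the one at B3LYP-D3(BJ)/def2-SVP plus 2.2 kcal/mol, give or take 1.9 kcal/mol, that span's farthest reach from its median; it is the shift's spread that the margin measures: how near either level comes to the true value is another matter. For this step the rule yields -47.3 kcal/mol plus 2.2 kcal/mol, that is -45.1 kcal/mol; the calculation at ωB97M-V/def2-TZVP has -45.6 kcal/mol; the two values lie 0.5 kcal/mol apart, inside the margin.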